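What sits on the reacting atoms as drawn? The whole step reads `CO[C:9]1=[C:4](C)[C@H:11]2[C:1](=O)[O:8][C@@H:5]1[C:6](C(F)(F)F)=[CH:2]2>>O=[C:1]=[O:8].CO[c:9]1[cH:5][c:6](C(F)(F)F)[cH:2][cH:11][c:4]1C`. The step drawn here, read from left to right, is a retro-Diels-Alder loss of carbon dioxide from the bicyclic adduct of a 2-pyrone and an alkyne.

Which groups does the reactant `CO[C:9]1=[C:4](C)[C@@H:11]2[CH:2]=[C:6](C(F)(F)F)[C@H:5]1[O:8][C:1]2=O` carry? C9 bears a methoxy group and C4 a methyl group, and a double bond joins these two atoms. C6 bears a trifluoromethyl group, and a double bond joins it to C2, which bears a hydrogen. The bridgeheads C5 and C11 each bear one hydrogen.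

How is the skeleton built? Three two-atom bridges span C5 and C11: C9 and C4 in one, C6 and C2 in the second, O8 and C1 in the third. The third bridge is a lactone. C1 is its carbonyl carbon, bonded to C11, and O8 links C1 to C5. The two carbon bridges and the two bridgeheads make up a six-membered carbon ring.

Which bonds break? There are two, C11-C1 and C5-O8, and they are the two links that tie the lactone bridge to the bridgeheads.

Which bonds change their order? Four ring bonds drawn single in the reactant, C11-C2, C11-C4, C5-C6 and C5-C9, gain double-bond character. The two drawn double bonds, C2-C6 and C4-C9, give up part of theirs. Outside the ring, O8-C1 rises to a double bond.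

What is new in the products? In `CO[c:9]1[cH:5][c:6](C(F)(F)F)[cH:2][cH:11][c:4]1C` the six carbons of the former ring make up a benzene ring, and C5 and C11 are now ring positions bearing hydrogen, with nothing of the bridge left on them. The bridge itself stands apart as `O=[C:1]=[O:8]`, a separate molecule in which C1 bears two doubly bonded oxygens.

Counted from the reactant at its lowest located minimum; in this class one molecule passes through the saddle point; all at B3LYP-D3(BJ)/def2-SVP, geometries and harmonic frequencies too, as an ideal gas at 298.15 K and 1 atm. From electronic to Gibbs free energy a barrier adds three changes: zero-point energy, thermal enthalpy, and entropy times minus the temperature. 15.7 kcal/mol in electronic energy, 13.6 kcal/mol in free energy: a correction of -2.1 kcal/mol. The entropy term alone comes to -0.3 kcal/mol: a single molecule keeps its translation and nearly all its rotation on the way to the saddle point. 163 reactions counted for the class: a median correction of -1.9 kcal/mol, four in five between -2.2 kcal/mol and -1.5 kcal/mol; here it lies inside that range. What to try on a further reaction of the class: take off 1.9 kcal/mol, allow a margin of 0.4 kcal/mol; at least four cases in five stayed inside that. What the median correction gives here, 13.8 kcal/mol, misses the computed 13.6 kcal/mol by 0.2 kcal/mol: inside the margin.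

How often such an estimate holds was counted on some computed cases of the class; for further cases it may hold less often.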